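`C/[N:4]=[C:1](\c1ccccn1)[O:7][c:8]1ccccc1>>C[N:4]([C:1](c1ccccn1)=[O:7])[c:8]1ccccc1`

`CC/[C:1](=[N:4]\C)[O:7][c:8]1ccccc1>>CC[C:1]([N:4](C)[c:8]1ccccc1)=[O:7]`

The pair shown is made of two reactions of a single class: each time, from left to right as drawn, a Chapman rearrangement.

One group separates the two structures: the 2-pyridyl member has a 2-pyridyl ring on C1, bound through the ring carbon next to the ring nitrogen, and the ethyl member has an ethyl group on C1, bound through its methylene carbon. On the left-hand side of each reaction stands an imidate, with a methyl group on N4 and a phenyl ring on O7, attached through its ring carbon C8. On the right-hand side of each stands an amide, with the phenyl ring on N4 beside the methyl group. For both members the bond changes are the same. C8-N4 forms, a bond the left-hand side does not have. C8-O7 breaks, so the right-hand side has no link between that oxygen and the ring. O7-C1 rises to a double bond. C1-N4 drops to a single bond. The changed group stands on C1 on both sides of each reaction, directly on an atom whose bonds change, and that carbon has O7 and N4 as neighbours. C8 lies further off from the group, beyond O7 on the left-hand side and beyond N4 on the right-hand side.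

The four numbers rest on the structures optimised at B3LYP-D3(BJ)/def2-SVP, on which the harmonic frequencies are computed at the same level; for both members the reaction energy is taken between the reactant and the product, each at its lowest located minimum, right-hand side less left-hand side; lower means further towards the negative; at 1.0 kcal/mol or less apart, two reaction energies are too close to call; the level B3LYP-D3(BJ)/def2-SVP and the gas phase are common to the four reaction energies; each free energy is that of ideal gases at 1 atm and 298.15 K.

The 2-pyridyl member's reaction energy in electronic energy amounts to -21.3 kcal/mol, the ethyl member's to -22.1 kcal/mol; with a difference of 0.8 kcal/mol no lower member is named.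

In free energy the 2-pyridyl member shows a reaction energy of -19.8 kcal/mol, the ethyl member one of -21.1 kcal/mol; the two differ by 1.3 kcal/mol, with the ethyl member the lower.

Run the ethyl member's reaction forwards and the 2-pyridyl member's backwards, on paper: the energy of that exchange is the ethyl member's reaction energy less the 2-pyridyl member's.

From electronic energy to free energy, +1.5 kcal/mol is the shift of the 2-pyridyl member's reaction energy and +1.0 kcal/mol that of the ethyl member's: the difference goes from -0.8 kcal/mol to -1.3 kcal/mol, a change of 0.5 kcal/mol.

In this class, where 178 pairs of 132 reactions are counted, by size, reaction energies shift by 1.0 kcal/mol in the median and differences change by 0.5 kcal/mol; eight in ten differences change by no more than 0.9 kcal/mol; ranking is possible in electronic energy for 67 pairs: in free energy the ranking comes out the same in 55, opposite in none, too close to call in 12; this pair is one of the pairs counted for the class.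

If a pair is a new one of this class, estimate the difference in free energy by the one in electronic energy; eight times out of ten the two lie within 0.9 kcal/mol; in 55 of the 67 ranked pairs the lower member stays the same; a difference changes by 0.5 kcal/mol in the median, a reaction energy on its own shifts by 1.0 kcal/mol: at least twice as much; what is measured is the change of the kind of energy, not the error of the harmonic treatment.

This pair's own difference changes by 0.5 kcal/mol between the two settings, within the rule's 0.9 kcal/mol; no ranking can be given in electronic energy; in free energy the ethyl member is the lower.

How often such an estimate holds was counted on some computed cases of the class; for further cases it may hold less often.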